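`Cl[C:5](=[CH2:2])[CH:9]=[O:3].CCO[CH:1]=[CH2:6]`

Chlorine sits on C5 of `Cl[C:5](=[CH2:2])[CH:9]=[O:3]`, a carbon bonded to the methylene end C2 and to the aldehyde carbon C9, which bears O3; an ethoxy group sits on C1 of `CCO[CH:1]=[CH2:6]`, whose other alkene carbon, C6, is a methylene end. The product side holds one molecule, `CCO[C@H:1]1[O:3][CH:9]=[C:5](Cl)[CH2:2][CH2:6]1`. The step drawn here, read from left to right, is a hetero-Diels-Alder reaction of a heterodiene with an alkene. The chlorinated partner is an unsaturated aldehyde, with the chain C2, C5, C9 and O3 as its reacting atoms; its partner is ethyl vinyl ether, reacting at C1 and C6. Two bonds are new on the product side: C2-C6 forms between the two methylene ends, and O3-C1 forms between the aldehyde oxygen and the carbon bearing the ethoxy group. Of the drawn double bonds, C2-C5 drops to a single bond, C9-O3 drops to a single bond, and C6-C1 drops to a single bond, while C5-C9 rises to a double bond. The product is a dihydropyran, a six-membered ring of C1, O3, C9, C5, C2 and C6. C1 now carries two oxygens, O3 and that of the ethoxy group, and is a stereocentre, drawn as one enantiomer. Reaction energies are differences between the separate, relaxed molecules of the two sides; the geometries come from B3LYP-D3(BJ)/def2-SVP and stay the same at both levels; all energies are electronic energies in the gas phase. From B3LYP/def2-SVP to B3LYP-D3(BJ)/def2-SVP this step's reaction energy goes from -30.6 kcal/mol to -36.4 kcal/mol, a shift of -5.8 kcal/mol. In this class, with 174 steps counted, shifts run from -8.8 kcal/mol to -5.6 kcal/mol in eight cases of ten, with a median of -6.8 kcal/mol; among those counted, this step lies inside that span. On a further step of the class, take 6.8 kcal/mol off its reaction energy at B3LYP/def2-SVP to estimate the one at B3LYP-D3(BJ)/def2-SVP; the margin is 2.0 kcal/mol, that span's farthest reach from its median; the margin is on the shift between the two levels alone, not on how accurate either level is. Worked on this step, -30.6 kcal/mol less 6.8 kcal/mol makes -37.4 kcal/mol, where B3LYP-D3(BJ)/def2-SVP gives -36.4 kcal/mol; the difference, 1.0 kcal/mol, is inside the margin.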